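How far can the median of a class stand in for one of its members? Let us put that question to a single rearrangement, and you will see the answer in numbers once the structures are clear.

Look at the reactant, `C[O:9][C:6](N)(N)[CH2:7][CH:2](C)C`. C6 carries the methoxy oxygen O9, two amino groups and the methylene carbon C7. C7 is bonded in turn to C2, the carbon that bears two methyl groups. Now look at the product, `C[O:9][CH2:7][C:6](N)(N)[CH:2](C)C`. O9 sits on C7, and C2 sits on C6. What has to happen? C6-O9 breaks and C7-O9 forms, which moves the methoxy group from one carbon to its neighbour. C2-C7 breaks and C6-C2 forms, which moves the isopropyl group the opposite way. Two bonds break, two bonds form, and the C6 to C7 link stays where it is. The reacting atoms C6, O9, C7 and C2 close a ring of four atoms at the transition state.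

How high is the climb for such a double swap? One word on conventions: energies are given in electronic energy at ωB97M-V/def2-TZVP//B3LYP-D3(BJ)/def2-SVP in the gas phase, unless something else is named, and a barrier is counted from the minimum at the reactant end of the path. For this reaction the calculation finds a barrier of 90.1 kcal/mol in electronic energy above the minimum at the reactant end of the path at ωB97M-V/def2-TZVP//B3LYP-D3(BJ)/def2-SVP in the gas phase. Between the two ends you get a reaction energy of 4.2 kcal/mol in electronic energy between the minima at the two ends of the path at ωB97M-V/def2-TZVP//B3LYP-D3(BJ)/def2-SVP in the gas phase.

Now step back from the case to its relatives. What makes them relatives, and how many of them are counted?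

What makes these reactions one class: C6-C2 and C7-O9 form, and C2-C7 and C6-O9 break; one reactant molecule; the RGD1 data set, computed anew at B3LYP-D3(BJ)/def2-SVP. Nothing else is shared by rule. The numbers of the class are counted over the 57 reactions of this class from the RGD1 data set that we have computed anew, each with a path of our own that joins its two ends.

Over that set you find a median barrier of the class of 86.7 kcal/mol in electronic energy above the minimum at the reactant end of the path. That number is the anchor; it is a median, and it is not this reaction's barrier. Toward the upper end of the spread stands a 90th-percentile barrier of the class of 93.4 kcal/mol.

What does the card say for our reaction when our reaction is taken out of the count? Here the class card's estimate of 86.6 kcal/mol for the barrier in electronic energy above the minimum at the reactant end of the path at ωB97M-V/def2-TZVP//B3LYP-D3(BJ)/def2-SVP in the gas phase, made without this reaction, came out 3.5 kcal/mol too low. How good is this kind of estimate across the set? The count gives a mean absolute error of 4.1 kcal/mol for the card's own estimate of the barrier in electronic energy (the median of the other members), each member left out in turn.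

Energies are one thing; can you also borrow a geometry? Take the two breaking bonds. For the carbon-oxygen one, the class card's estimate of 2.17 Å for C6-O9 at the transition state, made without this reaction, came out 0.30 Å too short, and the optimised saddle point has a C6-O9 distance of 2.47 Å at the transition state. Beside it you can set a 90th-percentile C6-O9 length of 2.46 Å at the transition states of the class. For the carbon-carbon one, the class card's estimate of 2.23 Å for C2-C7 at the transition state, made without this reaction, came out 0.09 Å too long, against a C2-C7 distance of 2.14 Å at the transition state.

And the two forming bonds? For the new bond to oxygen, the class card's estimate of 2.39 Å for C7-O9 at the transition state, made without this reaction, came out 0.46 Å too long, while the computed structure shows a C7-O9 distance of 1.93 Å at the transition state. For the new carbon-carbon bond, the class card's estimate of 2.15 Å for C6-C2 at the transition state, made without this reaction, came out 0.15 Å too short, and this reaction's own saddle point has a C6-C2 distance of 2.30 Å at the transition state.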